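Bonds to sort out, labels read off `[BH3-:3][NH3+:5].c1ccc(/[CH:7]=[N:8]/c2ncco2)cc1>>[BH2:3][NH2:5].c1ccc([CH2:7][NH:8]c2ncco2)cc1`: H5-N8 and H3-C7 have to be made, H5-N5 and B3-H3 have to be broken. As drawn, from left to right, this step is a transfer of two hydrogens from an amine borane to an imine.

Left side, the amine borane is `[BH3-:3][NH3+:5]`. Boron B3 and nitrogen N5 are bonded to each other. B3 carries three hydrogens, H3 among them, and a formal minus charge; N5 carries three hydrogens, H5 among them, and a formal plus charge. The imine is `c1ccc(/[CH:7]=[N:8]/c2ncco2)cc1`. C7 carries one hydrogen and a phenyl ring and is double-bonded to N8. N8 has no hydrogen on the left; its other substituent is an oxazole ring, five-membered, with one ring oxygen and one ring nitrogen, attached through the ring carbon that stands between those two atoms.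

Right side, `[BH2:3][NH2:5]` is what remains of the amine borane. B3 has two hydrogens, N5 has two hydrogens, and as drawn neither atom has a formal charge. The other product, `c1ccc([CH2:7][NH:8]c2ncco2)cc1`, is the amine that comes from the imine and carries both transferred hydrogens. C7-N8 drops to a single bond. C7 is now a methylene carbon, with the former H3 beside the hydrogen it had on the left. N8 has the former H5, C7 and the oxazole ring as its three substituents.

All energies are electronic energies in the gas phase; the two levels differ in how the energy is computed, not in the structures: the geometries are those of B3LYP-D3(BJ)/def2-SVP; reaction energies are differences between the separate, relaxed molecules of the two sides. This step's reaction energy is -27.1 kcal/mol at B3LYP-D3(BJ)/def2-SVP and -26.5 kcal/mol at B3LYP-D3(BJ)/def2-TZVP, a shift of +0.6 kcal/mol. Within the class, over 127 counted steps, the shift has a median of +1.1 kcal/mol, eight of ten from +0.5 kcal/mol to +1.8 kcal/mol; this step, one of those counted, lies inside that span. As to a further step of the class, the estimate of the reaction energy at B3LYP-D3(BJ)/def2-TZVP is the value at B3LYP-D3(BJ)/def2-SVP plus 1.1 kcal/mol, give or take 0.7 kcal/mol (how far that span reaches from its median); what the margin covers is the shift's spread among the counted steps, not the error of either level. Worked on this step, -27.1 kcal/mol plus 1.1 kcal/mol makes -26.0 kcal/mol; the value computed at B3LYP-D3(BJ)/def2-TZVP is -26.5 kcal/mol; the two values lie 0.5 kcal/mol apart, inside the margin.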